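If one set of six atoms can pass through a chair or through a boat, how much hangs on the shape alone?

Begin with what is drawn. The starting molecule is `COC(=O)c1ccc([C:3]([CH2:7][O:2][CH:1]=[CH2:4])=[CH2:5])cc1`. A benzene ring carries a methyl ester group on one side and, opposite it, C3. C3 holds a terminal methylene, C5, by a double bond, and another carbon, C7, by a single bond. C7 is joined to O2, and O2 to C1, which holds the methylene end C4 by a double bond. Read along the chain, C4, C1, O2, C7, C3 and C5 make six atoms with a methylene end at each terminus. When C4 and C5 meet, a ring of six atoms closes at the transition state.

The reaction written out is `COC(=O)c1ccc([C:3]([CH2:7][O:2][CH:1]=[CH2:4])=[CH2:5])cc1>>COC(=O)c1ccc([C:3](=[CH2:7])[CH2:5][CH2:4][CH:1]=[O:2])cc1`. C4-C5 forms and O2-C7 breaks. C1-O2 rises to a double bond, C7-C3 rises to a double bond, C4-C1 drops to a single bond and C3-C5 drops to a single bond. The product is `[CH2:7]=[C:3]([CH2:5][CH2:4][CH:1]=[O:2])c1ccc(C(=O)OC)cc1`: C3 now holds C7 as its methylene, and the chain through C5 and C4 ends at C1 in a carbonyl group with O2.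

There is no fork in the bonds, then. Both paths make and break the very same bonds, from one reactant to one product. The fork lies in the name: the ring of six atoms is a chair on one path and a boat on the other.

A sceptic wants three things settled before saying anything. How high is each barrier? Do the two transition states differ at all beyond the name? And does a gap between the barriers, if there is one, hang on the method behind the energies?

Before any height can be read, the terms have to be fixed: the level is ωB97M-V/def2-TZVP//B3LYP-D3(BJ)/def2-SVP in the gas phase and the energies are given in electronic energy, unless something else is named; a barrier is counted from the reactant at its lowest located minimum. The same goes for the bonds and atoms: by bond order is meant the Wiberg bond order in the IAO basis, by charge the IAO charge, at B3LYP-D3(BJ)/def2-SVP.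

Where does each saddle point stand between reactant and product? The transition state is central in both paths. Next, the atoms. C4 is the carbon to look at on each path, the end that ties to C5. The optimised chair structure has C4 with a charge of -0.31 e at the chair transition state. The optimised boat structure has C4 with a charge of -0.33 e at the boat transition state.

Now the question from the start: how high is each barrier? Going from the chair path to the boat path raises the barrier in electronic energy above the reactant at its lowest located minimum at ωB97M-V/def2-TZVP//B3LYP-D3(BJ)/def2-SVP in the gas phase by 4.2 kcal/mol, from 30.6 kcal/mol to 34.8 kcal/mol. With both heights in hand, the calculation says that the chair path is favoured over the boat path, of the paths computed.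

What sets the two transition states apart? Each candidate has to be asked about in turn. How evenly do the forming and the breaking bond share their change? In the calculation, the synchronicity at the chair transition state, 0.79, is larger than that at the boat transition state, 0.73. On the boat path, does one of the two bonds stand in front? Here the calculation finds that O2-C7 is further along than C4-C5 at the boat transition state. A further check goes to the bond shares and to three atoms of the ring: the two paths are about the same in the mean share of their change in bond order that the two forming and breaking bonds have made, the charge on O2, the charge on C7 and the charge on C5, all at the transition state.

And the end points? For the whole change the calculation has it that the reaction energy in electronic energy between the separate, relaxed molecules of the two sides at ωB97M-V/def2-TZVP//B3LYP-D3(BJ)/def2-SVP in the gas phase on the chair path, -18.1 kcal/mol, and that on the boat path, -18.1 kcal/mol, are about the same.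

One question remains: what does the method used for the geometries say of the two barriers? In the calculation, the barrier in electronic energy above the reactant at its lowest located minimum at B3LYP-D3(BJ)/def2-SVP in the gas phase on the boat path, 29.4 kcal/mol, is higher than that on the chair path, 26.0 kcal/mol.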